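`COC(=O)[C:5]1=[C:4](c2ccccc2F)[CH2:7][O:9][C:1](=O)[CH2:3]1`

Study notes, ring opening with loss of carbon dioxide. Reading the drawing first: the ring has six atoms, C1, C3, C5, C4, C7 and O9. C5 carries the methyl ester group and C4 carries the fluorophenyl ring, with the fluorine on the ring carbon next to the point of attachment. C4 and C5 are joined by the ring double bond. C1 is the carbonyl carbon, bonded to O9 and C3. C3 and C7 are the two ring methylene groups, and O9 joins C7 to C1.

The step as drawn is `COC(=O)[C:5]1=[C:4](c2ccccc2F)[CH2:7][O:9][C:1](=O)[CH2:3]1>>COC(=O)[C:5]([C:4](c1ccccc1F)=[CH2:7])=[CH2:3].O=[C:1]=[O:9]`.

Two bonds break, C3-C1 and C7-O9. C3-C5 and C4-C7 each rise to a double bond, and C5-C4 drops to a single bond, which leaves C3 and C7 as the methylene ends of a diene. O9-C1 rises to a double bond, and C1 departs with O9 as carbon dioxide. The step drawn here, read from left to right, is a retro-hetero-Diels-Alder loss of carbon dioxide from a 3,6-dihydro-2-pyranone to a diene.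

How high should this be? The forecaster reasoned that the ester and the fluorophenyl ring should stabilise the developing diene by conjugation. It thought they would also stabilise charge separation in the transition structure, and it expected this to lower the barrier somewhat against an unsubstituted ring. The forecaster assumed that part of this gain would be lost because the two groups side by side would twist the diene. The forecaster argued that two sigma bonds would be traded for two pi bonds and the strong second carbonyl bond of carbon dioxide. It concluded that the reaction would cost some electronic energy.

For the height of the saddle point I need a convention: what follows is electronic energy at ωB97M-V/def2-TZVP on geometries from B3LYP-D3(BJ)/def2-SVP in the gas phase wherever nothing else is named, with each barrier counted from the reactant at its lowest located minimum. The calculation gives a barrier of 50.5 kcal/mol in electronic energy above the reactant at its lowest located minimum at ωB97M-V/def2-TZVP//B3LYP-D3(BJ)/def2-SVP in the gas phase. The blind forecast of 35.0 kcal/mol for the barrier in electronic energy above the reactant at its lowest located minimum at ωB97M-V/def2-TZVP//B3LYP-D3(BJ)/def2-SVP in the gas phase came out 15.5 kcal/mol too low.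

The minimum at the reactant end of the path serves as a starting point of its own, and from there the computed climb is a barrier of 50.0 kcal/mol in electronic energy above the minimum at the reactant end of the path at ωB97M-V/def2-TZVP//B3LYP-D3(BJ)/def2-SVP in the gas phase.

Next comes the level: on the geometries optimised at B3LYP-D3(BJ)/def2-SVP, the saddle point's and those of the minima on both sides, the barrier in electronic energy above the reactant at its lowest located minimum in the gas phase comes to 45.3 kcal/mol at B3LYP-D3(BJ)/def2-SVP, 44.7 kcal/mol at B3LYP/6-31G(d), 44.2 kcal/mol at B3LYP-D3(BJ)/6-31G(d), 51.5 kcal/mol at M06-2X/6-311+G(d,p) and 50.5 kcal/mol at ωB97M-V/def2-TZVP. Each of the other levels can be set against the geometry's own level, one at a time. Going from B3LYP-D3(BJ)/def2-SVP to B3LYP/6-31G(d)//B3LYP-D3(BJ)/def2-SVP, in electronic energy in the gas phase, moves the barrier, counted from the reactant at its lowest located minimum, by 0.6 kcal/mol, which counts as about the same. Going from B3LYP-D3(BJ)/def2-SVP to B3LYP-D3(BJ)/6-31G(d)//B3LYP-D3(BJ)/def2-SVP, in electronic energy in the gas phase, lowers the barrier, counted from the reactant at its lowest located minimum, by 1.1 kcal/mol. Finally, going from B3LYP-D3(BJ)/def2-SVP to M06-2X/6-311+G(d,p)//B3LYP-D3(BJ)/def2-SVP, in electronic energy in the gas phase, raises the barrier, counted from the reactant at its lowest located minimum, by 6.2 kcal/mol.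

Now to where the step leads. The path ends with a -1.5 kcal/mol reaction energy in electronic energy between the minima at the two ends of the path at ωB97M-V/def2-TZVP//B3LYP-D3(BJ)/def2-SVP in the gas phase. The same path shows a -1.9 kcal/mol reaction energy in electronic energy between the minima at the two ends of the path at B3LYP-D3(BJ)/def2-SVP in the gas phase. The calculation closes with a 3.8 kcal/mol reaction energy in electronic energy between the separate, relaxed molecules of the two sides at ωB97M-V/def2-TZVP//B3LYP-D3(BJ)/def2-SVP in the gas phase. The blind forecast of 7.0 kcal/mol for the reaction energy in electronic energy between the separate, relaxed molecules of the two sides at ωB97M-V/def2-TZVP//B3LYP-D3(BJ)/def2-SVP in the gas phase came out 3.2 kcal/mol too high.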